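What can be read off the drawing before any energy is known? The reaction as drawn for one member is `O=c1o[cH:7][cH:1][cH:2][cH:8]1.CNC(=O)[CH:6]=[CH2:4]>>CNC(=O)[C@H:6]1[C@@H:8]2C(=O)O[C@@H:7]([CH:1]=[CH:2]2)[CH2:4]1`. The ring `O=c1[cH:8][cH:2][cH:1][cH:7]o1` reacts at C7 and C8: C7 carries the ring oxygen, and C8 stands next to the ring carbonyl carbon. Its partner `[CH2:4]=[CH:6]C(=O)NC` offers a methylene end, C4, and C6, which carries the methylcarbamoyl group. In the other member the partner is `[CH2:4]=[CH:6]c1ccc(C)cc1`, and C6 carries a 4-methylphenyl group. Two bonds form in both, C8-C6 and C7-C4. The one change stands directly on C6, an atom of a forming bond.

What could be said from these structures alone? The forecaster judged the ring ambivalent, able to take electron density from one partner or give it to another. The forecaster expected the methylcarbamoyl group to lower the empty orbital of the alkene and to take up little room near C8-C6. The 4-methylphenyl group was thought to take up more room at C6 and to give up part of its conjugation with the vinyl group. The forecaster concluded that the methylcarbamoyl member should have the lower barrier, and it guessed a figure for the gap.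

Unless something else is named, an energy here is an electronic energy at ωB97M-V/def2-TZVP on geometries from B3LYP-D3(BJ)/def2-SVP in the gas phase, and a barrier is counted from the separated molecules. The blind forecast that the methylcarbamoyl member would have the lower barrier holds: the barrier in electronic energy above the separated molecules at ωB97M-V/def2-TZVP//B3LYP-D3(BJ)/def2-SVP in the gas phase for the 4-methylphenyl member, 18.0 kcal/mol, is higher than that for the methylcarbamoyl member, 15.6 kcal/mol. On the size of the gap, the blind forecast of 2.0 kcal/mol for the gap by which the methylcarbamoyl member would lie below the other, both barriers taken in electronic energy above the separated molecules at ωB97M-V/def2-TZVP//B3LYP-D3(BJ)/def2-SVP in the gas phase, came out 0.4 kcal/mol too small, which counts as a hit. Member against member, the barrier in electronic energy above the separated molecules at ωB97M-V/def2-TZVP//B3LYP-D3(BJ)/def2-SVP in the gas phase of the methylcarbamoyl member lies 2.4 kcal/mol below that of the 4-methylphenyl member. How far does this hang on the level of theory? The barrier in electronic energy above the separated molecules at B3LYP-D3(BJ)/def2-SVP in the gas phase for the 4-methylphenyl member, 13.3 kcal/mol, is higher than that for the methylcarbamoyl member, 11.1 kcal/mol.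

What has to be known next is how the two transition states are built. The varied group stands on C6. The bond to ask about is then C8-C6. C8-C6 at the transition state of the 4-methylphenyl member, 2.51 Å, is longer than that bond at the transition state of the methylcarbamoyl member, 2.35 Å. What of C7-C4, at the methylene end? C7-C4 at the transition state of the methylcarbamoyl member, 2.04 Å, is longer than that bond at the transition state of the 4-methylphenyl member, 1.98 Å.

How much bonding stands behind these distances? Bond orders are Wiberg bond orders in the IAO basis, at B3LYP-D3(BJ)/def2-SVP. The mean share of their change in bond order that the two forming bonds have made at the transition state of the 4-methylphenyl member, 39%, and that at the transition state of the methylcarbamoyl member, 40%, are about the same. Is that change spread evenly over the two bonds? The synchronicity at the transition state of the methylcarbamoyl member, 0.81, is larger than that at the transition state of the 4-methylphenyl member, 0.68. C7-C4 is further along than C8-C6 at the transition state of the 4-methylphenyl member. Where does each saddle point stand along the path? The transition state of the 4-methylphenyl member is early, and the transition state of the methylcarbamoyl member is central. And where does the step end? The reaction energy in electronic energy between the separate, relaxed molecules of the two sides at ωB97M-V/def2-TZVP//B3LYP-D3(BJ)/def2-SVP in the gas phase for the 4-methylphenyl member, -29.1 kcal/mol, is higher than that for the methylcarbamoyl member, -30.8 kcal/mol.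

And the C8-C6 distance at the transition state, beside the barrier? In this pair the lower barrier in electronic energy above the separated molecules at ωB97M-V/def2-TZVP//B3LYP-D3(BJ)/def2-SVP in the gas phase goes with the shorter C8-C6 distance at the transition state.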